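Start with the bonds in `COC(=O)C[C:9]#[N+:5][N-:3][C:2](C1CC1)=[O:1]>>COC(=O)C[c:9]1[n:5][n:3][c:2](C2CC2)[o:1]1`: C9-O1 forms, and nothing is drawn as breaking. C2-O1 drops to a single bond and N3-C2 rises to a double bond. C9-N5, drawn triple in the reactant, ends up as a bond of the new ring. The formal charges on N5 and N3 are gone in the product. The product carries a five-membered ring. The cyclopropyl group on C2 and the ester-bearing methylene on C9 are drawn unchanged on both sides.

The step drawn here, read from left to right, is a ring closure of an N-acyl nitrile imine to a 1,3,4-oxadiazole.

Open questions: how high is the saddle point on the way to C9-O1? Does that height stay put when the kind of energy changes, or when the functional changes? How far down does the path end?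

For everything below, unless the sentence names something else, read every energy as electronic energy at ωB97M-V/def2-TZVP on geometries from B3LYP-D3(BJ)/def2-SVP in the gas phase and every barrier as measured from the reactant at its lowest located minimum. On that footing the calculation finds a barrier that comes to 5.8 kcal/mol above the reactant at its lowest located minimum, in electronic energy at ωB97M-V/def2-TZVP//B3LYP-D3(BJ)/def2-SVP in the gas phase.

Now the kinds of energy, one at a time. Zero-point energy is the vibrational energy that every molecule retains in its lowest vibrational state. Including it, the ring closure has a barrier that comes to 5.3 kcal/mol above the reactant at its lowest located minimum, in electronic energy with zero-point energy at ωB97M-V/def2-TZVP//B3LYP-D3(BJ)/def2-SVP in the gas phase. Enthalpy comes next, with a barrier that comes to 4.7 kcal/mol above the reactant at its lowest located minimum, in enthalpy at ωB97M-V/def2-TZVP//B3LYP-D3(BJ)/def2-SVP in the gas phase. The harmonic treatment of free energy yields a barrier that comes to 6.7 kcal/mol above the reactant at its lowest located minimum, in free energy (harmonic, 1 atm) at ωB97M-V/def2-TZVP//B3LYP-D3(BJ)/def2-SVP in the gas phase. Treating the low modes after Grimme, the computed step has a barrier that comes to 6.1 kcal/mol above the reactant at its lowest located minimum, in free energy (low modes after Grimme, 1 atm) at ωB97M-V/def2-TZVP//B3LYP-D3(BJ)/def2-SVP in the gas phase. Moving to the other standard state, the harmonic treatment shows a barrier that comes to 6.7 kcal/mol above the reactant at its lowest located minimum, in free energy (harmonic, 1 M) at ωB97M-V/def2-TZVP//B3LYP-D3(BJ)/def2-SVP in the gas phase. The Grimme treatment there shows a barrier that comes to 6.1 kcal/mol above the reactant at its lowest located minimum, in free energy (low modes after Grimme, 1 M) at ωB97M-V/def2-TZVP//B3LYP-D3(BJ)/def2-SVP in the gas phase. One check on the shift itself: going from electronic energy to free energy (low modes after Grimme, 1 M) at B3LYP-D3(BJ)/def2-SVP in the gas phase moves the barrier, counted from the reactant at its lowest located minimum, by 0.3 kcal/mol: the two values count as about the same.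

Next, the same geometries under other functionals and basis sets. The barrier in electronic energy above the reactant at its lowest located minimum in the gas phase, always with the saddle point and the minima on both sides as optimised at B3LYP-D3(BJ)/def2-SVP, comes to 7.5 kcal/mol at B3LYP-D3(BJ)/def2-SVP, 5.9 kcal/mol at B3LYP-D3(BJ)/6-31G(d), 9.0 kcal/mol at M06-2X/def2-TZVP, 7.3 kcal/mol at ωB97X-D/def2-TZVP and 5.8 kcal/mol at ωB97M-V/def2-TZVP. Each of these can be set against the geometry's own level. Going from B3LYP-D3(BJ)/def2-SVP to B3LYP-D3(BJ)/6-31G(d)//B3LYP-D3(BJ)/def2-SVP, in electronic energy in the gas phase, lowers the barrier, counted from the reactant at its lowest located minimum, by 1.6 kcal/mol. In the same comparison, going from B3LYP-D3(BJ)/def2-SVP to M06-2X/def2-TZVP//B3LYP-D3(BJ)/def2-SVP, in electronic energy in the gas phase, raises the barrier, counted from the reactant at its lowest located minimum, by 1.5 kcal/mol. Lastly, going from B3LYP-D3(BJ)/def2-SVP to ωB97X-D/def2-TZVP//B3LYP-D3(BJ)/def2-SVP, in electronic energy in the gas phase, moves the barrier, counted from the reactant at its lowest located minimum, by 0.2 kcal/mol: the two values count as about the same.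

Now the end of the path. The ring closure shows a -42.0 kcal/mol reaction energy between the minima at the two ends of the path, in electronic energy at ωB97M-V/def2-TZVP//B3LYP-D3(BJ)/def2-SVP in the gas phase. The same two minima carry a -33.0 kcal/mol reaction energy between the minima at the two ends of the path, in electronic energy at B3LYP-D3(BJ)/def2-SVP in the gas phase.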